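In `CC(=O)[C:1]#[N+:7][O-:8]` an acetyl group sits on C1, the carbon end of the linear C1-N7-O8 unit, and O8 carries the formal negative charge. In `COC(=O)[C:2]#[C:4]C(F)(F)F` the triple bond C2-C4 bears a methyl ester group on C2 and a trifluoromethyl group on C4. The product `COC(=O)[c:2]1[c:1](C(C)=O)[n:7][o:8][c:4]1C(F)(F)F` shows what has to happen: C1-C2 forms and O8-C4 forms, and the reacting atoms make a ring of five atoms at the transition state. No drawn bond breaks.

From these structures the forecaster reasoned that both new bonds would close in a single step. It reasoned that all three substituents pull electron density, so that charge transfer between the partners should give less help than usual. The forecaster mistakenly thought that such a dipole needs little bending on the way to the saddle point (a linear nitrile oxide has to bend considerably), so on balance the barrier was expected to lie somewhat above the easiest cases of this reaction type. For the reaction energy the forecaster argued that turning two pi systems into an aromatic heterocycle should release a great deal of energy.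

One convention comes before the numbers: barriers are counted from the separated molecules; unless something else is named they are given in electronic energy, in the gas phase, at ωB97M-V/def2-TZVP//B3LYP-D3(BJ)/def2-SVP. For this saddle point the calculation gives an 8.2 kcal/mol barrier in electronic energy above the separated molecules at ωB97M-V/def2-TZVP//B3LYP-D3(BJ)/def2-SVP in the gas phase. On the height of the barrier, the blind forecast of 14.0 kcal/mol for the barrier in electronic energy above the separated molecules at ωB97M-V/def2-TZVP//B3LYP-D3(BJ)/def2-SVP in the gas phase was 5.8 kcal/mol too high. The product side lies at a -89.3 kcal/mol reaction energy in electronic energy between the separate, relaxed molecules of the two sides at ωB97M-V/def2-TZVP//B3LYP-D3(BJ)/def2-SVP in the gas phase. The blind forecast of -68.0 kcal/mol for the reaction energy in electronic energy between the separate, relaxed molecules of the two sides at ωB97M-V/def2-TZVP//B3LYP-D3(BJ)/def2-SVP in the gas phase was 21.3 kcal/mol too high.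

The same saddle point can be quoted in other kinds of energy. With the vibrational ground state included, going from electronic energy to electronic energy with zero-point energy at B3LYP-D3(BJ)/def2-SVP in the gas phase moves the barrier, counted from the separated molecules, by 0.5 kcal/mol, which counts as about the same. One step further, going from electronic energy to enthalpy at B3LYP-D3(BJ)/def2-SVP in the gas phase moves the barrier, counted from the separated molecules, by 0.2 kcal/mol, which counts as about the same. For the free energy, going from electronic energy to free energy (harmonic, 1 atm) at B3LYP-D3(BJ)/def2-SVP in the gas phase raises the barrier, counted from the separated molecules, by 15.3 kcal/mol. With the low modes treated after Grimme, going from electronic energy to free energy (low modes after Grimme, 1 atm) at B3LYP-D3(BJ)/def2-SVP in the gas phase raises the barrier, counted from the separated molecules, by 15.2 kcal/mol. The standard state of a free energy for dissolved species is a fixed reference concentration of each species, in place of the fixed reference pressure used for a gas. With that reference concentration the result is a 21.6 kcal/mol barrier in free energy (low modes after Grimme, 1 M) above the separated molecules at ωB97M-V/def2-TZVP//B3LYP-D3(BJ)/def2-SVP in the gas phase.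

The level of theory can be varied on unchanged geometries. Set side by side, the barrier in electronic energy above the separated molecules in the gas phase, always with the saddle point and the minima on both sides as optimised at B3LYP-D3(BJ)/def2-SVP, comes to 4.5 kcal/mol at B3LYP-D3(BJ)/def2-SVP, 3.1 kcal/mol at B3LYP-D3(BJ)/6-31G(d), 8.8 kcal/mol at M06-2X/6-311+G(d,p), 8.5 kcal/mol at ωB97X-D/def2-SVP and 8.2 kcal/mol at ωB97M-V/def2-TZVP. Against the level of the geometry, going from B3LYP-D3(BJ)/def2-SVP to B3LYP-D3(BJ)/6-31G(d)//B3LYP-D3(BJ)/def2-SVP, in electronic energy in the gas phase, lowers the barrier, counted from the separated molecules, by 1.4 kcal/mol. For the second functional, going from B3LYP-D3(BJ)/def2-SVP to M06-2X/6-311+G(d,p)//B3LYP-D3(BJ)/def2-SVP, in electronic energy in the gas phase, raises the barrier, counted from the separated molecules, by 4.4 kcal/mol. Finally, going from B3LYP-D3(BJ)/def2-SVP to ωB97X-D/def2-SVP//B3LYP-D3(BJ)/def2-SVP, in electronic energy in the gas phase, raises the barrier, counted from the separated molecules, by 4.1 kcal/mol.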